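`C[C:6]#[N+:1][S-:5].C[C:8](C)=[CH:9]CC#N>>C[C:6]1=[N:1][S:5][C:8](C)(C)[C@@H:9]1CC#N`

`N#CC[C:6]#[N+:1][S-:5].C[C:8](C)=[CH:9]CC#N>>C[C:8]1(C)[S:5][N:1]=[C:6](CC#N)[C@H:9]1CC#N`

The pair shown is made of two reactions of a single class: each time, from left to right as drawn, a 1,3-dipolar cycloaddition of a nitrile sulfide to an alkene.

One group is changed from one member to the other: the methyl member has a methyl group on C6, and the cyanomethyl member has a cyanomethyl group there. In each member the left-hand side holds two molecules. One is the nitrile sulfide, the chain C6, N1, S5, with a triple bond C6-N1, a positive formal charge on N1 and a negative one on S5. The other is the alkene, the same in both members, with the double bond C9-C8, two methyl groups on C8 and a cyanomethyl group on C9. The right-hand side holds one molecule, built around a five-membered ring with one nitrogen and one sulfur. Two bonds form, C6-C9 and S5-C8, and these close the ring. C9-C8 drops to a single bond, C6-N1 is double on the right-hand side, and the formal charges on N1 and S5 are gone. No bond breaks. The varied group sits on C6, an atom whose bonds change, on both sides of the reaction; on the right-hand side C6 is a ring carbon. The cyanomethyl group on C9 belongs to the alkene and is present in both members.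

Reactants and products keep the structures optimised at B3LYP-D3(BJ)/def2-SVP, at whichever level their energy is computed; the four reaction energies are electronic energies, computed for the gas phase; which member has the lower, that is the more negative, reaction energy is said only for differences above 1.0 kcal/mol; a reaction energy is, for both members, the difference between the separate, relaxed molecules of the two sides, left-hand side subtracted from right-hand side. The methyl member has a reaction energy of -42.1 kcal/mol at B3LYP-D3(BJ)/def2-SVP, the cyanomethyl member one of -50.3 kcal/mol, so that the cyanomethyl member lies 8.2 kcal/mol lower. Taken at B3LYP-D3(BJ)/def2-TZVP, the reaction energy is -38.1 kcal/mol in the methyl member's case and -46.4 kcal/mol in the cyanomethyl member's: the cyanomethyl member is lower in reaction energy by 8.3 kcal/mol. The difference, the cyanomethyl member's reaction energy less the methyl member's, is what a formal exchange would cost or give: the cyanomethyl member's reaction forwards together with the methyl member's backwards. On going from B3LYP-D3(BJ)/def2-SVP to B3LYP-D3(BJ)/def2-TZVP the reaction energy of the methyl member shifts by +4.0 kcal/mol, the one of the cyanomethyl member by +3.9 kcal/mol: the difference goes from -8.2 kcal/mol to -8.3 kcal/mol, a change of 0.1 kcal/mol. From 638 reactions of this class 1,143 pairs were formed and counted: a pair's difference changes by a median of 0.5 kcal/mol, against 3.6 kcal/mol for a reaction energy alone, both as sizes; in eight pairs out of ten the change is 1.1 kcal/mol or less; a lower member is named at B3LYP-D3(BJ)/def2-SVP in 887 pairs; at B3LYP-D3(BJ)/def2-TZVP that member stays lower in 827, gives way in none, and the call is too close in 60; this pair is one of the pairs counted for the class. If a pair is a new one of this class, estimate the difference at B3LYP-D3(BJ)/def2-TZVP by the one at B3LYP-D3(BJ)/def2-SVP; eight times out of ten the two lie within 1.1 kcal/mol; of the 887 ranked pairs the ranking survives in 827; one reaction energy alone shifts by 3.6 kcal/mol in the median, at least double the 0.5 kcal/mol of a difference; agreement between the two settings is counted; the accuracy of either level is a separate matter. In this pair the difference changes by 0.1 kcal/mol, within the rule's 1.1 kcal/mol; and the cyanomethyl member keeps the lower reaction energy from B3LYP-D3(BJ)/def2-SVP to B3LYP-D3(BJ)/def2-TZVP.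

How often such an estimate holds was counted on some computed cases of the class; for further cases it may hold less often.

B3LYP-D3(BJ)/def2-TZVP puts the reaction energies too high: on the same geometries ωB97M-V/def2-TZVP gives -48.9 kcal/mol for the methyl member and -57.8 kcal/mol for the cyanomethyl member.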